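Student: How does the formyl group in this molecule get from carbon to oxygen, and how high is the hill it has to cross?

Start with what the drawing shows. The reactant is `CC(O)(C=O)C(N)=O`, with labels `C[C:8](O)([CH:2]=O)[C:5](N)=[O:9]`. C8 is a quaternary carbon that carries a methyl group, a hydroxyl group, the formyl carbon C2 and the amide carbon C5. C5 bears an amino group and is doubly bonded to O9. In the product, `C/[C:8](O)=[C:5](/N)[O:9][CH:2]=O`, the formyl group sits on O9. As drawn, C2-O9 forms and C8-C2 breaks. Around them, C8-C5 rises to a double bond and C5-O9 drops to a single bond. The reacting atoms C2, C8, C5 and O9 close a ring of four atoms at the transition state.

What would one expect from the structures alone? A forecaster reasoned that a small ring of this kind gives the migrating group poor orbital help, so the barrier should be high. It reasoned that O9 is a weak nucleophile, so the loss of C8-C2 should run ahead of the making of C2-O9. The forecaster judged the product to be about as stable as the reactant, so the transition state should sit near the middle of the path. The forecaster thought that nothing in the structures hints at an intermediate, so the path should run in a single stage.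

Now walk the path. Two conventions come in here: the charges are IAO charges and the bond orders are of Wiberg's kind, in the IAO basis, and what follows is electronic energy at B3LYP-D3(BJ)/def2-SVP in the gas phase wherever nothing else is named, with each barrier counted from the minimum at the reactant end of the path.

Look at the four-atom ring near the start of the stretch, with an eye on the distance from O9 to the formyl carbon. There, 2% into the stretch of the path in which the bonds change, the electronic energy at B3LYP-D3(BJ)/def2-SVP in the gas phase stands at 13.3 kcal/mol above the minimum at the reactant end of the path; C2-O9 is 2.30 Å long (bond order 0.06), C8-C2 is 1.62 Å long (0.86).

Next, ask where the top lies. The calculation finds that the transition state comes at 44% of the stretch of the path in which the bonds change. On that position: the blind forecast that the transition state would be central holds: judged by how far the bond changes have come, the transition state is central.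

How do the two bonds stand against each other at the top? The calculation says that at the transition state, C8-C2 and C2-O9 are about equally far along. Along the path, C8-C2 reaches half of its change at 40% of the stretch of the path in which the bonds change, and C2-O9 reaches half of its change at 42% of that stretch. On the sequence: the blind forecast that C8-C2 would change before C2-O9 along the path stays open: the calculation does not settle it.

How high is the top? The calculation gives a 47.2 kcal/mol barrier in electronic energy above the minimum at the reactant end of the path at B3LYP-D3(BJ)/def2-SVP in the gas phase. Right beside it stands a 49.7 kcal/mol barrier in electronic energy above the minimum at the reactant end of the path at ωB97M-V/def2-TZVP//B3LYP-D3(BJ)/def2-SVP in the gas phase. On the height: the blind forecast of 48.0 kcal/mol for the barrier in electronic energy above the minimum at the reactant end of the path at B3LYP-D3(BJ)/def2-SVP in the gas phase came out 0.8 kcal/mol too high, which counts as a hit.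

Then go on to the product end and look at the same two distances again, now with the formyl group on oxygen. There, 99% into the stretch of the path in which the bonds change, the electronic energy at B3LYP-D3(BJ)/def2-SVP in the gas phase stands at 27.2 kcal/mol above the minimum at the reactant end of the path; C2-O9 is 1.39 Å long (bond order 0.97), C8-C2 is 2.66 Å long (0.04). At this level, the product end of the stretch lies higher in energy than the forecaster's guess of a product about as stable as the reactant would suggest.

One question is left: does the path hold any second event between these ends? On the shape of the path: the blind forecast that the path would run in one stage holds: the path has a single stage.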